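`O=[C:3]=[CH:1]F.C[CH:2]=[O:5]>>C[C@H:2]1[C@@H:1](F)[C:3](=O)[O:5]1`

`O=[C:3]=[CH:1]Br.C[CH:2]=[O:5]>>C[C@H:2]1[C@@H:1](Br)[C:3](=O)[O:5]1`

Taken from left to right as drawn, the one reaction is a [2+2] cycloaddition of a ketene with a carbonyl compound to a beta-lactone and so is the other.

Single change between the two: the fluoro member has a fluorine on C1 where the bromo member has a bromine. On the left of each reaction stand two separate molecules: the ketene, with C1 double-bonded to C3 and C3 double-bonded to its own oxygen, and the aldehyde, with a methyl group on C2 and a C2-O5 double bond. On the right of each stands one molecule, the beta-lactone, a four-membered ring of C1, C2, O5 and C3. The right-hand side has two bonds that the left-hand side lacks: C1-C2 and C3-O5. No link between atoms is gone, but C1-C3 drops to a single bond and C2-O5 drops to a single bond. The halogen stands directly on C1 on both sides, on an atom whose bonds change: on the left it is the ketene's end carbon, on the right a ring carbon.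

A reaction energy is, for both members, the difference between the separate, relaxed molecules of the two sides, left-hand side subtracted from right-hand side; which member has the lower, that is the more negative, reaction energy is said only for differences above 1.0 kcal/mol; the four numbers rest on the structures optimised at B3LYP-D3(BJ)/def2-SVP; what is compared throughout is the electronic reaction energy in the gas phase.

For the reaction energy at B3LYP-D3(BJ)/def2-SVP the calculation returns -44.8 kcal/mol for the fluoro member and -36.1 kcal/mol for the bromo member; the two differ by 8.7 kcal/mol, with the fluoro member the lower.

At B3LYP-D3(BJ)/def2-TZVP the fluoro member shows a reaction energy of -38.6 kcal/mol, the bromo member one of -30.4 kcal/mol, so that the fluoro member lies 8.2 kcal/mol lower.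

The bromo member's reaction energy less the fluoro member's equals the energy of an exchange on paper, in which the bromo member's reaction runs forwards and the fluoro member's backwards.

The shifts from B3LYP-D3(BJ)/def2-SVP to B3LYP-D3(BJ)/def2-TZVP are +6.2 kcal/mol (the fluoro member) and +5.7 kcal/mol (the bromo member); that takes the difference from +8.7 kcal/mol to +8.2 kcal/mol: a change of 0.5 kcal/mol.

The count for this class covers 461 pairs built from 357 reactions: this change of level shifts a reaction energy by 6.2 kcal/mol and the difference within a pair by 0.4 kcal/mol, median sizes; in eight pairs out of ten the difference changes by at most 1.1 kcal/mol; for the 393 pairs that can be ranked at B3LYP-D3(BJ)/def2-SVP, the ranking at B3LYP-D3(BJ)/def2-TZVP is the same in 382, reversed in none and too close to call in 11; this pair is part of that count.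

In the case of one more pair from this class, the difference at B3LYP-D3(BJ)/def2-SVP is kept as the estimate at B3LYP-D3(BJ)/def2-TZVP, with 1.1 kcal/mol either way covering eight cases out of ten; the ranking is kept in 382 of 393 ranked pairs; one reaction energy alone shifts by 6.2 kcal/mol in the median, at least double the 0.4 kcal/mol of a difference; the accuracy of either level is not what these counts test.

For this pair the rule is off by 0.5 kcal/mol, a miss within the 1.1 kcal/mol that covers eight pairs in ten; at B3LYP-D3(BJ)/def2-SVP as at B3LYP-D3(BJ)/def2-TZVP, the lower reaction energy belongs to the fluoro member.

How often such an estimate holds was counted on some computed cases of the class; for further cases it may hold less often.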